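`C[Si](C)(C)[C@@H:3]1[C:7](=O)[CH:4]=[C:1]1Br`

The bonds to watch are C7-C3, C7-C4, C1-C3 and C4-C1, all read from the drawing `C[Si](C)(C)[C@@H:3]1[C:7](=O)[CH:4]=[C:1]1Br>>C[Si](C)(C)/[CH:3]=[C:1](/Br)[CH:4]=[C:7]=O`. As drawn, from left to right, this step is an electrocyclic ring opening of a cyclobutenone to a vinylketene.

The reactant is a four-membered ring ketone with one carbon-carbon double bond in the ring. The ring runs from C3 through C7, C4 and C1 and back to C3. C7 is the carbonyl carbon, and C4 and C1 are joined by the ring double bond. C3 is a stereocentre carrying the trimethylsilyl group and one hydrogen. C4 carries one hydrogen, and C1 carries the bromine. The product is an open chain, with C3, C1, C4 and C7 in a row and the oxygen on C7 at its end. The ring opens at C7-C3, which breaks, and the drawing shows no new connection between atoms. C1-C3 rises to a double bond, C7-C4 rises to a double bond, and C4-C1 drops to a single bond. C7 now has two double bonds, one to C4 and one to oxygen. C3 is no longer a stereocentre: it is an alkene carbon, and the drawing places silicon and bromine on opposite sides of C1-C3.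

A reaction energy is the difference between the reactant and the product, each at its lowest located minimum; the two levels differ in how the energy is computed, not in the structures: the geometries are those of B3LYP-D3(BJ)/def2-SVP; the comparison is of electronic energies in the gas phase. From B3LYP-D3(BJ)/def2-SVP to ωB97M-V/def2-TZVP this step's reaction energy goes from -2.9 kcal/mol to -1.0 kcal/mol; that is a shift of +1.9 kcal/mol. For this class (919 counted steps), the shift has its median at +2.6 kcal/mol; +1.2 kcal/mol to +4.1 kcal/mol holds eight of ten; this step is among those counted and lies inside that span. For a further step of this class, add 2.6 kcal/mol to the value at B3LYP-D3(BJ)/def2-SVP, and the result estimates that step's reaction energy at ωB97M-V/def2-TZVP, with a margin of 1.5 kcal/mol, as far as that span reaches from the median; such a margin covers the move from one level to the other and says nothing of the error left at the second. On this step: -2.9 kcal/mol plus 2.6 kcal/mol gives -0.3 kcal/mol; at ωB97M-V/def2-TZVP the calculation gives -1.0 kcal/mol; the two values lie 0.7 kcal/mol apart, inside the margin.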